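Which bond goes first when this bicyclic adduct gives up carbon dioxide?

Let us begin with the drawing, `CO[C:1]1=[CH:10][C@@H:5]2[C:7](=O)[O:6][C@H:4]1[C:8](C(F)(F)F)=[C:11]2C>>CO[c:1]1[cH:10][cH:5][c:11](C)[c:8](C(F)(F)F)[cH:4]1.O=[C:7]=[O:6]`. C1 carries the methoxy group and is doubly bonded to C10. C4 carries a hydrogen and sits between C1, C8 and the ring oxygen O6. C5 carries a hydrogen and is bonded to the carbonyl carbon C7, to C10 and to C11. C8 bears the trifluoromethyl group, C11 bears a methyl group, and these two carbons are doubly bonded to each other. Two bonds break, C4-O6 and C5-C7. The six carbons C1, C10, C5, C11, C8 and C4 stay together as the ring of `COc1ccc(C)c(C(F)(F)F)c1`, and O6 and C7 leave as `O=C=O`.

The step drawn here, read from left to right, is a retro-Diels-Alder loss of carbon dioxide from the bicyclic adduct of a 2-pyrone and an alkyne.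

Before any number, consider what one would expect from these groups. The forecaster mistakenly reasoned that positive charge at C4 would spread through C1 onto the methoxy oxygen; C1 is the middle carbon of the allyl unit, so the charge could spread to C10 but not onto that oxygen. It expected O6 to carry the negative charge of a carboxylate-like fragment. On both counts, as the forecaster saw it, C4-O6 should lengthen first. C5-C7 should break later because it would have little polar assistance. The forecaster expected no intermediate between the two cleavages, so one concerted stage should carry the step. The forecaster thought that both bonds would need to stretch a good deal before the new ring felt any delocalization. A strongly exothermic step would pull the saddle toward the reactant side, and the forecaster judged the transition state central. The forecaster reasoned that the new ring and the release of carbon dioxide would pay for breaking two bonds at once, and it guessed a figure for the barrier.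

Now we can walk along the computed path. The level is B3LYP-D3(BJ)/def2-SVP in the gas phase and the energies are given in electronic energy, unless something else is named; a barrier is counted from the minimum at the reactant end of the path. Charges are IAO charges and bond orders are Wiberg bond orders in the IAO basis.

Watch C5-C7 and C4-O6: at 2% of the stretch of the path in which the bonds change the electronic energy at B3LYP-D3(BJ)/def2-SVP in the gas phase is 5.8 kcal/mol above the minimum at the reactant end of the path, with C5-C7 at 1.57 Å (bond order 0.88), C4-O6 at 1.57 Å (0.83).

Where does the transition state lie? The transition state comes at 35% of the stretch of the path in which the bonds change. The blind forecast that the transition state would be central does not hold: judged by how far the bond changes have come at the transition state, 39% on average (under 40% early, over 60% late), the transition state is early; the per cent of the stretch says where it lies on the way, which is another measure.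

How high is that saddle? With the energies recomputed on the same geometries, the calculation arrives at a 20.5 kcal/mol barrier in electronic energy above the minimum at the reactant end of the path at ωB97M-V/def2-TZVP//B3LYP-D3(BJ)/def2-SVP in the gas phase. The path's own figure is a 16.5 kcal/mol barrier in electronic energy above the minimum at the reactant end of the path at B3LYP-D3(BJ)/def2-SVP in the gas phase. The blind forecast of 29.0 kcal/mol for the barrier in electronic energy above the minimum at the reactant end of the path at B3LYP-D3(BJ)/def2-SVP in the gas phase came out 12.5 kcal/mol too high.

And do C4-O6 and C5-C7 change together or one after the other? The blind forecast that C4-O6 would change before C5-C7 along the path holds: along the path C5-C7 lags behind C4-O6. At the transition state, C5-C7 is less advanced than C4-O6. Bond by bond, C4-O6 is half changed at 35% of the stretch of the path in which the bonds change, and C5-C7 is half changed at 51% of that stretch. The blind forecast that the path would run in one stage holds: along the path the bonds change in one stage.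

Return to C5-C7 and C4-O6 once more: at 74% of the stretch of the path in which the bonds change the electronic energy at B3LYP-D3(BJ)/def2-SVP in the gas phase is 4.9 kcal/mol below the minimum at the reactant end of the path, with C5-C7 at 2.11 Å (bond order 0.21), C4-O6 at 2.22 Å (0.07).

At 74% of that stretch the path is not yet at its end: the energy there lies 49.0 kcal/mol above the minimum at the product end of the path.

The step has a -53.9 kcal/mol reaction energy in electronic energy between the minima at the two ends of the path at B3LYP-D3(BJ)/def2-SVP in the gas phase.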